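The bonds that have to be made in `[N-:4]=[N+:5]=[O:2].CCC(=O)[C:7](C)=[CH2:1]>>CCC(=O)[C@:7]1(C)[O:2][N:5]=[N:4][CH2:1]1` are O2-C7 and N4-C1. As drawn, from left to right, this step is a 1,3-dipolar cycloaddition of nitrous oxide to an alkene. Nitrous oxide, `[N-:4]=[N+:5]=[O:2]`, is a chain of three atoms: terminal N4 carries the formal negative charge, central N5 carries the formal positive charge, and terminal O2 is double-bonded to N5. The alkene, `CCC(=O)[C:7](C)=[CH2:1]`, is also a ketone: C7 carries a methyl group and a propanoyl group, attached through its carbonyl carbon, and C1 is a methylene end. The drawing shows two double bonds giving way to single ones without any atoms parting: O2-N5 drops to a single bond, and C7-C1 drops to a single bond. The product, `CCC(=O)[C@:7]1(C)[O:2][N:5]=[N:4][CH2:1]1`, is a five-membered ring of C7, O2, N5, N4 and C1 that carries formal charges on none of its atoms. In it, O2 links N5 to C7, and N4 links N5 to C1. C7 now bears O2, C1, the methyl group and the propanoyl group, and it is drawn as a stereocentre of one configuration. The geometries come from B3LYP-D3(BJ)/def2-SVP; the barriers, electronic energies in the gas phase, count from the separated molecules. This step's barrier reads 27.6 kcal/mol at B3LYP/def2-SVP and 22.4 kcal/mol at B3LYP-D3(BJ)/def2-SVP, a move by -5.2 kcal/mol. In its class 284 steps are computed alike, median move -5.6 kcal/mol; the middle eight tenths reach from -6.5 kcal/mol to -4.7 kcal/mol: this step lies inside that span. What carries over to a next step computed alike is the barrier at B3LYP/def2-SVP plus the class's median, with an allowance of 0.9 kcal/mol, as an estimate of the barrier at B3LYP-D3(BJ)/def2-SVP: eight of ten or more of the steps counted came within the allowance. If nothing is added, this step's barrier at B3LYP/def2-SVP is 5.2 kcal/mol off the one at B3LYP-D3(BJ)/def2-SVP; the sum with the median, 22.0 kcal/mol, is 0.4 kcal/mol off, within the allowance. This step is one of the 284 steps counted.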